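The first thought on seeing the two structures would go to the methoxy group on the carbon-carbon double bond and to the formal charges along the chain of three nitrogens. The step as drawn is `C/[N:3]=[N+:4](\C)[N-:5]C(=O)C(F)(F)F.CO[C:9](C)=[CH2:7]>>CO[C@@:9]1(C)[N:3](C)[N:4](C)[N:5](C(=O)C(F)(F)F)[CH2:7]1`. The step drawn here, read from left to right, is a 1,3-dipolar cycloaddition of an azimine to an alkene. In the calculation's labels, partner A is `C/[N:3]=[N+:4](\C)[N-:5]C(=O)C(F)(F)F`, which bears N3, N4 and N5, and partner B is `[CH2:7]=[C:9](C)OC`, which bears C7 and C9.

The drawing shows a methyl group on N3 and another on N4, which carries the formal positive charge. N5 carries the formal negative charge and the trifluoroacetyl group. C9 bears the methoxy and methyl groups, and C7 is the methylene end of the double bond. N3-C9 and N5-C7 are the two new bonds, and they close a five-membered ring. N3-N4 and C9-C7 each drop to a single bond.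

The forecaster reasoned that the methoxy group would push electron density onto C7 and make that methylene end the nucleophilic one. C9 should then take on positive character during the loss of the double bond. The forecaster judged that the trifluoroacetyl group would draw density away from N5 and make that terminus the better acceptor, but this ranking is probably mistaken, as N3 is the likelier acceptor end of this azimine. On the forecaster's premise N3, with only its methyl group, should stay the electron-richer terminus, though in fact it is probably the electron-poorer one. The forecaster concluded that the contact between C7 and N5 would dominate the transition state. N5-C7 should therefore be the shorter of the forming bonds and N3-C9 the longer, and the forecaster assumed that the two substituents on C9 would hold that bond back further. Both forming bonds should still be long compared with the product, and the forecaster concluded that the transition state would sit on the early side of the path. An electron-rich alkene meeting an acyl-activated dipole should keep the barrier within bounds, and the forecaster expected the entropy lost in joining two molecules to add to the free-energy cost.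

Now to the optimised structures. The path has a single stage, and its saddle point is the exo transition state, with the reacting atoms in a ring of five atoms. That saddle point has a single imaginary frequency of 390i cm-1. In this mode, N3-C9 makes up 46% of the stretching of the two forming bonds in the imaginary mode, and N5-C7 makes up 54% of the stretching of the two forming bonds in the imaginary mode.

The bond at the carbon with the methoxy group comes up now, and the optimised saddle point has N3-C9 at 2.15 Å at the transition state. The forecast of 2.55 Å for N3-C9 was 0.40 Å too long. At the methylene end, the same structure has N5-C7 at 2.06 Å. The forecast of 2.10 Å for N5-C7 was 0.04 Å too long, which counts as a hit. Side by side, N3-C9 at the transition state, 2.15 Å, is longer than N5-C7, 2.06 Å. The finished ring has N3-C9 at 1.48 Å at the product end of the path and N5-C7 at 1.45 Å.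

How far have these bonds come? Charges are IAO charges and bond orders are Wiberg bond orders in the IAO basis, at B3LYP-D3(BJ)/def2-SVP. The saddle point has N3-C9 with a bond order of 0.37 at the transition state and N5-C7 with a bond order of 0.41. Within the old framework it has N3-N4 with a bond order of 1.26, C9-C7 with a bond order of 1.37 and N4-N5 with a bond order of 1.18. N3-C9 has covered 38% of the way to its product bond order, and N5-C7 has covered 42% of the way to its product bond order. At the transition state, N5-C7 and N3-C9 are about equally far along, with a synchronicity of 0.95 at the transition state. The two forming bonds have made 40% of their change in bond order on average at the transition state. The blind forecast that the transition state would be early holds: the transition state is early.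

What passes between the two molecules on the way there? Partner A has taken up 0.15 e of charge at the transition state, and partner B has given up 0.15 e of charge at the transition state. The frontier orbitals come next. The gap from the HOMO of partner A to the LUMO of partner B at B3LYP-D3(BJ)/def2-SVP, 8.0 eV, is larger than the gap from the HOMO of partner B to the LUMO of partner A at B3LYP-D3(BJ)/def2-SVP, 3.8 eV.

What remains is the energy of the step. What follows is free energy (low modes after Grimme, 1 atm) at ωB97M-V/def2-TZVP on geometries from B3LYP-D3(BJ)/def2-SVP in the gas phase wherever nothing else is named, with each barrier counted from the separated molecules. What does the geometry of the saddle point cost each molecule? The electronic distortion energy of partner A at B3LYP-D3(BJ)/def2-SVP in the gas phase, 17.2 kcal/mol, is larger than that of partner B, 12.4 kcal/mol. Against this cost stands an electronic interaction energy of -21.6 kcal/mol between the two distorted partners at the transition state at B3LYP-D3(BJ)/def2-SVP in the gas phase. For the step from end to end, the calculation arrives at a reaction energy in free energy (low modes after Grimme, 1 atm) between the separate, relaxed molecules of the two sides at ωB97M-V/def2-TZVP//B3LYP-D3(BJ)/def2-SVP in the gas phase that comes to -24.1 kcal/mol.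

The height of the pass remains. Counted without thermal terms, the climb comes to an 8.1 kcal/mol barrier in electronic energy above the separated molecules at B3LYP-D3(BJ)/def2-SVP in the gas phase. Next comes a 32.3 kcal/mol barrier in free energy (low modes after Grimme, 1 atm) above the separated molecules at ωB97M-V/def2-TZVP//B3LYP-D3(BJ)/def2-SVP in the gas phase. The blind forecast of 21.0 kcal/mol for the barrier in free energy (low modes after Grimme, 1 atm) above the separated molecules at ωB97M-V/def2-TZVP//B3LYP-D3(BJ)/def2-SVP in the gas phase was 11.3 kcal/mol too low. Endo and exo go by the alkene's methyl group here, and not by its ether group.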